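A fluorine atom and a methyl group share one carbon beside the reacting atoms, and two hydrogen atoms sit on the methylene end of the other molecule: `O=[C:9]=[CH2:8].CC(F)=[C:1]=[O:4]>>C/C(F)=[C:1]1/[CH2:8][C:9](=O)[O:4]1`. The step drawn here, read from left to right, is a [2+2] cycloaddition of two ketenes to a 4-alkylidene beta-lactone (the diketene type).

What is each molecule? The parent ketene `[CH2:8]=[C:9]=O` is a chain of three heavy atoms: the methylene carbon C8 is doubly bonded to C9, and C9 is doubly bonded to its oxygen. C9 bears nothing beyond these two neighbours. The fluorinated ketene `CC(F)=[C:1]=[O:4]` has a chain of the same kind. Its central carbon C1 is doubly bonded to O4 on one side and, on the other, doubly bonded to the carbon that holds the fluorine atom and the methyl group.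

Which atoms of the two molecules meet? Two new bonds link them. C8 of the parent ketene bonds to C1 of the fluorinated ketene, giving the new bond C8-C1. C9 of the parent ketene bonds to O4, giving the new bond C9-O4. The parent ketene offers its carbon-carbon double bond, and the fluorinated ketene offers its carbon-oxygen double bond.

What becomes of those two double bonds? C8-C9 drops to a single bond. C1-O4 drops to a single bond. The double bond from C1 to the carbon with the fluorine atom stands on both sides of the arrow, and the double bond from C9 to its own oxygen does as well.

What is new in the product `C/C(F)=[C:1]1/[CH2:8][C:9](=O)[O:4]1`? A ring of four atoms closes, made up of C1, C8, C9 and O4. C8 is now a ring methylene, and O4 is the ring oxygen joining C1 and C9.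

Both barriers count from the separated molecules, at B3LYP-D3(BJ)/def2-SVP in the gas phase, with geometries and harmonic frequencies of that level; in this class two molecules meet at the saddle point. Added here is the change in zero-point energy, the energy that a molecule's vibrations keep even at absolute zero. 7.2 kcal/mol in electronic energy, 9.4 kcal/mol with zero-point energy: a correction of +2.2 kcal/mol.

Over 272 counted reactions of the class: a median of +1.3 kcal/mol, +0.8 kcal/mol to +1.9 kcal/mol for four in five. Among these reactions a correction of +1.3 kcal/mol brought the electronic barrier to the one with zero-point energy, within a margin of 0.6 kcal/mol, in at least four cases in five. This reaction's own sum, 8.5 kcal/mol, misses the computed 9.4 kcal/mol by 0.9 kcal/mol: outside the margin.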